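The first reactant, `C[CH:8]=[N+:6]=[N-:7]`, carries a methyl group and one hydrogen on C8, which is joined to N6, and N6 in turn to the terminal N7. The second reactant, `[CH2:3]=[CH:9]C(N)=O`, has an unsubstituted methylene carbon, C3, joined to C9, and C9 bears the amide group. In the product `C[C@H:8]1[CH2:3][C@@H:9](C(N)=O)[N:7]=[N:6]1` two new bonds are drawn: C8-C3 forms and N7-C9 forms. The product is a ring of five atoms in which the amide-bearing carbon stands next to nitrogen and the methyl-bearing carbon next to the other nitrogen. At the transition state the reacting atoms form a ring of five atoms, with the amide carbonyl group s-cis to the reacting double bond beside it.

The forecaster reasoned that the amide, conjugated with the alkene, should speed the addition relative to an unsubstituted alkene. It thought that the methyl group on C8 would help the dipole's filled orbital a little. The forecaster argued that turning two pi bonds into two sigma bonds should release much energy.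

An energy is needed at this point, and the convention is fixed once: unless something else is named, an energy here is an electronic energy at ωB97M-V/def2-TZVP on geometries from B3LYP-D3(BJ)/def2-SVP in the gas phase, and a barrier is counted from the separated molecules. For the saddle point the calculation finds a 5.8 kcal/mol barrier in electronic energy above the separated molecules at ωB97M-V/def2-TZVP//B3LYP-D3(BJ)/def2-SVP in the gas phase. On the height of the climb, the blind forecast of 11.0 kcal/mol for the barrier in electronic energy above the separated molecules at ωB97M-V/def2-TZVP//B3LYP-D3(BJ)/def2-SVP in the gas phase came out 5.2 kcal/mol too high. The product side is described by a reaction energy in electronic energy between the separate, relaxed molecules of the two sides at ωB97M-V/def2-TZVP//B3LYP-D3(BJ)/def2-SVP in the gas phase that comes to -43.4 kcal/mol. The blind forecast of -35.0 kcal/mol for the reaction energy in electronic energy between the separate, relaxed molecules of the two sides at ωB97M-V/def2-TZVP//B3LYP-D3(BJ)/def2-SVP in the gas phase came out 8.4 kcal/mol too high.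

The same saddle point can be quoted in other kinds of energy. Vibrations come in with the next quantity: going from electronic energy to electronic energy with zero-point energy at B3LYP-D3(BJ)/def2-SVP in the gas phase raises the barrier, counted from the separated molecules, by 2.0 kcal/mol. The enthalpy of activation is the difference in heat content between the transition state and the reactants, that is, the electronic energy with zero-point and thermal terms added on both sides. For that quantity, going from electronic energy to enthalpy at B3LYP-D3(BJ)/def2-SVP in the gas phase moves the barrier, counted from the separated molecules, by 1.0 kcal/mol, which counts as about the same. The step to free energy comes next, and here going from electronic energy to free energy (harmonic, 1 atm) at B3LYP-D3(BJ)/def2-SVP in the gas phase raises the barrier, counted from the separated molecules, by 15.0 kcal/mol. With this correction the saddle point stands as a 20.8 kcal/mol barrier in free energy (harmonic, 1 atm) above the separated molecules at ωB97M-V/def2-TZVP//B3LYP-D3(BJ)/def2-SVP in the gas phase. Treating the low modes differently leads to a 21.0 kcal/mol barrier in free energy (low modes after Grimme, 1 atm) above the separated molecules at ωB97M-V/def2-TZVP//B3LYP-D3(BJ)/def2-SVP in the gas phase. The standard state remains to be chosen, and the harmonic treatment then yields an 18.9 kcal/mol barrier in free energy (harmonic, 1 M) above the separated molecules at ωB97M-V/def2-TZVP//B3LYP-D3(BJ)/def2-SVP in the gas phase.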